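Frontier orbitals to start with, and they need names for the two molecules: partner A is `C[N-:7][N+:2]#[C:3]c1cccc(Cl)c1`, which bears N2, C3 and N7, and partner B is `CN(C)[C:5]#[N:4]`, which bears N4 and C5. The calculation places the HOMO of partner A at -6.0 eV at B3LYP-D3(BJ)/def2-SVP and the LUMO of partner A at -1.7 eV at B3LYP-D3(BJ)/def2-SVP. For the other molecule it has the HOMO of partner B at -6.6 eV at B3LYP-D3(BJ)/def2-SVP and the LUMO of partner B at 1.0 eV at B3LYP-D3(BJ)/def2-SVP.

Now the step as drawn: `C[N-:7][N+:2]#[C:3]c1cccc(Cl)c1.CN(C)[C:5]#[N:4]>>CN(C)[c:5]1[n:7](C)[n:2][c:3](-c2cccc(Cl)c2)[n:4]1`. The step drawn here, read from left to right, is a 1,3-dipolar cycloaddition of a nitrile imine to a cyano group.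

Reading the structures. The product `CN(C)[c:5]1[n:4][c:3](-c2cccc(Cl)c2)[n:2][n:7]1C` holds a ring of five atoms. Two bonds have to form, C3-N4 and N7-C5. C3-N2 and N4-C5 are drawn as triple bonds in the two partners. Substituents on the reacting atoms: C3 carries the chlorophenyl ring, N7 carries its methyl group, and C5 carries the dimethylamino group. That leaves a few open questions for these notes. How long are the two new contacts at the saddle point? How far has each bond come there? Where does the saddle point lie on the path? Which partner gives electrons? What does it cost to bend each partner into shape? How high is the barrier, and where does the step end?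

Convention for what comes next: the bond orders are of Wiberg's kind, in the IAO basis and the charges are IAO charges, at B3LYP-D3(BJ)/def2-SVP.

The optimised saddle point has C3-N4 at 2.01 Å and N7-C5 at 2.66 Å at the transition state. Along the path N7-C5 lags behind C3-N4, and along the path the bonds change in one stage. How far along are the two new bonds? C3-N4 stands at 24% of its change in bond order at the transition state, and N7-C5 stands at 8% of its change in bond order. Of the two bonds drawn triple, the calculation has C3-N2 with a bond order of 1.98 and N4-C5 with a bond order of 2.50. The saddle point is early.

Back to the orbitals and the question of who gives electrons: the gap from the HOMO of partner A to the LUMO of partner B at B3LYP-D3(BJ)/def2-SVP, 7.0 eV, is larger than the gap from the HOMO of partner B to the LUMO of partner A at B3LYP-D3(BJ)/def2-SVP, 5.0 eV. In the charges, partner A has taken up 0.10 e of charge at the transition state, and partner B has given up 0.10 e of charge at the transition state.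

Energies from here on: the level is ωB97M-V/def2-TZVP//B3LYP-D3(BJ)/def2-SVP in the gas phase, the energies are given in electronic energy and a barrier is counted from the complex of the two partners, unless something else is named. Which partner pays for the bending? The electronic distortion energy of partner B at B3LYP-D3(BJ)/def2-SVP in the gas phase, 2.1 kcal/mol, is smaller than that of partner A, 15.5 kcal/mol. Against that cost stands an electronic interaction energy of -16.5 kcal/mol between the two distorted partners at the transition state at B3LYP-D3(BJ)/def2-SVP in the gas phase.

For the height of the step, the calculation gives a barrier of 12.8 kcal/mol at ωB97M-V/def2-TZVP//B3LYP-D3(BJ)/def2-SVP in the gas phase, in electronic energy, above the complex of the two partners. The step ends with a reaction energy of -87.0 kcal/mol at ωB97M-V/def2-TZVP//B3LYP-D3(BJ)/def2-SVP in the gas phase, in electronic energy, between the minima at the two ends of the path.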